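Read the labels on `CC(=O)[N-:6]/[N+:4](C)=[N:3]/C.C/[CH:2]=[CH:8]/OC(F)(F)F>>CC(=O)[N:6]1[N:4](C)[N:3](C)[C@@H:8](OC(F)(F)F)[C@@H:2]1C`: N3-C8 forms, N6-C2 forms, N3-N4 drops to a single bond and C8-C2 drops to a single bond. The step drawn here, read from left to right, is a 1,3-dipolar cycloaddition of an azimine to an alkene.

The azimine is an open chain of three nitrogens, N6, N4 and N3, drawn with two formal charges: minus on the end atom N6, plus on the central atom N4. N6 carries an acetyl group. N4 carries a methyl group, N3 carries another, and the double bond of the chain runs between these two atoms. The two ends of the chain, N6 and N3, are the atoms that take on new partners. The alkene has two different ends. C2 bears a methyl group and one hydrogen. C8 bears one hydrogen and the oxygen of a trifluoromethoxy group. The methyl group and that oxygen are drawn trans across the C8-C2 double bond. The labels fix the pairing of the ends: N3 goes to the carbon with the oxygen, N6 to the carbon with the methyl group. The transition state of this step has the endo shape. Endo and exo go by the alkene's methyl group here, and not by its ether group. What is new in the product is a saturated five-membered ring of N6, N4, N3, C8 and C2, three nitrogens in a row closed by two carbons. The formal charges are gone, and N6 keeps its acetyl group. C8 now bears a nitrogen and an oxygen on the same carbon, C2 a nitrogen and the methyl group, and both are stereocentres as drawn.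

Both barriers are electronic energies in the gas phase, counted from the separated molecules, on geometries from B3LYP-D3(BJ)/def2-SVP. At B3LYP/def2-SVP this step's barrier is 19.9 kcal/mol, at B3LYP-D3(BJ)/def2-SVP 8.7 kcal/mol: a move by -11.2 kcal/mol. The class's own record, 154 steps computed alike: a median move of -10.3 kcal/mol, eight of ten from -11.6 kcal/mol to -8.5 kcal/mol: this step lies inside that span. A next step of this class computed alike: its barrier at B3LYP/def2-SVP plus the class's median, give or take 1.8 kcal/mol, is what to expect at B3LYP-D3(BJ)/def2-SVP: it held in eight of ten or more of these steps. For this step the sum is 9.6 kcal/mol and the barrier at B3LYP-D3(BJ)/def2-SVP 8.7 kcal/mol: 0.9 kcal/mol apart, within the allowance. With the geometries unchanged, a better level, ωB97M-V/def2-TZVP, gives this step a barrier of 16.9 kcal/mol.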